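`Brc1ccc([C:1]([CH:3]=[C:6]=[O:8])=[O:10])cc1.C[C:9]#[CH:7]>>C[c:9]1[o:10][c:1](-c2ccc(Br)cc2)[cH:3][c:6](=[O:8])[cH:7]1`

`Fc1c(F)c(F)c([C:1]([CH:3]=[C:6]=[O:8])=[O:10])c(F)c1F.C[C:9]#[CH:7]>>C[c:9]1[o:10][c:1](-c2c(F)c(F)c(F)c(F)c2F)[cH:3][c:6](=[O:8])[cH:7]1`

As drawn, from left to right, either reaction is a [4+2] cycloaddition of an alpha-oxoketene with an alkyne to a 4H-pyran-4-one.

The single change between the two structures is the aryl group on C1: a phenyl ring with bromine at the position opposite C1 in the 4-bromophenyl member, and a phenyl ring with fluorine on all five remaining ring carbons in the pentafluorophenyl member. Everything else in the drawing is common to both. Each member starts from an aryl ketone whose carbonyl carbon C1 bears O10 and is joined through C3, a carbon with one hydrogen, to the ketene carbon C6, which carries O8. The partner in both is propyne, with the methyl group on C9 and the terminal hydrogen on C7. Two bonds form, O10-C9 and C6-C7, and no bond breaks as drawn. C9-C7 drops to a double bond, O10-C1 and C3-C6 each drop to a single bond, and C1-C3 rises to a double bond. The aryl group stands on C1. This atom takes part in neither new bond; it is next to O10, which gains one. Each product is a six-membered ring with one ring oxygen and a ketone group. In it C1, bearing the aryl group, and C9, bearing the methyl group, both flank O10, and C6 holds O8 as the ketone.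

All barriers here come from one level, B3LYP-D3(BJ)/def2-SVP, in the gas phase; a gap is called only where it is larger than 1.0 kcal/mol; each structure is optimised at B3LYP-D3(BJ)/def2-SVP, and the harmonic frequencies are computed on it at the same level; the two barriers have the same kind of zero: the separated molecules; the free energies are for 298.15 K, each molecule taken as an ideal gas at 1 atm; at the saddle point the two molecules move as one: of two molecules' translation and rotation only one molecule's is left, and the free energy counts that loss where the electronic energy does not.

The 4-bromophenyl member comes to a barrier of 12.0 kcal/mol in electronic energy, the pentafluorophenyl member to one of 10.9 kcal/mol; between the two lies a gap of 1.1 kcal/mol, the pentafluorophenyl member being the lower.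

The barriers in free energy are 24.4 kcal/mol for the 4-bromophenyl member and 22.8 kcal/mol for the pentafluorophenyl member, a gap of 1.6 kcal/mol with the pentafluorophenyl member as the lower.

The 4-bromophenyl member's barrier moves by +12.4 kcal/mol from electronic energy to free energy, the pentafluorophenyl member's by +11.9 kcal/mol; with its sign, as the pentafluorophenyl member's barrier less the 4-bromophenyl member's, the gap reads -1.1 kcal/mol and then -1.6 kcal/mol: a move of 0.5 kcal/mol.

For the 299 pairs counted in this class, which 216 reactions make up, a barrier's move has a median size of 12.7 kcal/mol, a gap's move one of 0.5 kcal/mol, and eight of ten gaps move by no more than 0.8 kcal/mol; counted over the 196 pairs whose gap is called in electronic energy: the same order in free energy in 170, the other order in none, too close to call in 26; the count takes in this pair too.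

With a further pair of the class in view, carry the gap over from electronic energy to free energy unchanged and allow 0.8 kcal/mol, which covers eight cases of ten; the barriers themselves move at least twice as far: 12.7 kcal/mol in the median against 0.5 kcal/mol; how true the harmonic treatment is lies outside these numbers.

This pair's own move of the gap, 0.5 kcal/mol, lies within the 0.8 kcal/mol that covers eight cases of ten; the order of the two holds, with the pentafluorophenyl member the lower in electronic energy as in free energy.

How often such an estimate holds was counted on some computed cases of the class; for further cases it may hold less often.

Outside that comparison, on the same geometries, the more reliable ωB97M-V/def2-TZVP gives electronic barriers of 19.6 kcal/mol for the 4-bromophenyl member and 18.2 kcal/mol for the pentafluorophenyl member.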